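Which bonds have to be made and which broken in `O=[C:3]=[CH:8]Cl.O=[C:7]=[CH:9]C(F)(F)F>>O=[C:3]1[C@H:8](Cl)[C:7](=O)[C@H:9]1C(F)(F)F`?

As drawn, from left to right, this step is a [2+2] cycloaddition of two ketenes to a cyclobutane-1,3-dione.

Two bonds form, C8-C7 and C3-C9. No link between two atoms is lost. C8-C3 drops to a single bond, and C9-C7 drops to a single bond.

What does each partner bring to these bonds? One partner is the ketene `O=[C:3]=[CH:8]Cl`. Its C3 carries the oxygen and is double-bonded to C8, and C8 carries one hydrogen and a chlorine atom. The other partner is the ketene `O=[C:7]=[CH:9]C(F)(F)F`. Its C7 carries the oxygen and is double-bonded to C9, and C9 carries one hydrogen and the trifluoromethyl group.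

Which atom meets which? C8-C7 joins the chlorine-bearing carbon to the oxygen-bearing carbon of the other ketene. C3-C9 joins the oxygen-bearing carbon of the chlorine-bearing ketene to the carbon that holds the trifluoromethyl group. Each new bond therefore runs from a carbon with oxygen on it to a carbon with hydrogen on it.

What structure results? The product is `O=[C:3]1[C@H:8](Cl)[C:7](=O)[C@H:9]1C(F)(F)F`, with a ring of four carbons that runs C3, C8, C7, C9 and back to C3. C3 and C7 each keep a carbon-oxygen double bond, and they stand across the ring from one another. C8 and C9 also stand across the ring from one another, and each is bonded to both carbonyl carbons. C8 and C9 are both drawn as stereocentres.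

What sits on or next to the reacting atoms? C3 and C7 carry oxygen and no other group. The chlorine atom stands directly on C8, an end of the new bond C8-C7. The trifluoromethyl group stands on C9, an end of the new bond C3-C9, and its three fluorine atoms are attached to that group's carbon, so they are one atom removed from C9. A hydrogen completes each of C8 and C9.

At B3LYP-D3(BJ)/def2-SVP in the gas phase: electronic energies, counted from the complex of the two partners; a bond's progress is the share made of its change in Wiberg bond order between the path's two ends.

The barrier comes to 21.2 kcal/mol, the reaction energy to -23.9 kcal/mol.

The saddle point has C8-C7 at 1.70 Å (bond order 0.67) and C3-C9 at 2.65 Å (bond order 0.15).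

On the mean the two forming bonds have come 44% of their way at the saddle point; the 68 steps of its class computed alike show a median of 39%, eight of ten between 29% and 47%: this step lies inside that span.

Of these steps the half with a reaction energy of -27.8 kcal/mol or under has its saddle points at a median of 33%, the other half at 43%: in this class the bonds have come less far at the saddle points of the more downhill steps; this step is of the less downhill half.

Its class beside two others computed alike, in the order of their median reaction energies; each gives that median and the median of how far the bonds have come at the saddle points: 123 steps of the kind a 1,3-dipolar cycloaddition of an azomethine ylide to an alkyne: -67.2 kcal/mol, 21%; this step's own class, 68 steps: -27.8 kcal/mol, 39%; 32 steps of the kind a [2+2] cycloreversion of a cyclobutanone to a ketene and an alkene: +22.7 kcal/mol, 52%.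

Over the steps of this step's class the bond in C8-C7's place is the further along at the saddle point in 99 of every 100, the one in C3-C9's place in 1; in 0 the two are level or no call can be made; in this step C8-C7 is the further along.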